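`COC/[CH:4]=[CH:8]/[CH:3]=[CH:9]\[CH:2]=[C:7]=O`

What has to be made and broken between C7 and C4 in `COC/[CH:4]=[CH:8]/[CH:3]=[CH:9]\[CH:2]=[C:7]=O>>COC[C@H:4]1[CH:8]=[CH:3][CH:9]=[CH:2][C:7]1=O`? The step drawn here, read from left to right, is a six-electron ring closure of a dienylketene to a cyclohexa-2,4-dienone. Read the reactant along its open chain and you meet C4, C8, C3, C9, C2 and C7, with an oxygen doubly bonded at the end. What does each end carry? C7 is the central carbon of the ketene: it has double bonds to C2 and to oxygen and bears no hydrogen. C4 is doubly bonded to C8 and bears one hydrogen and a methoxymethyl group. The C4-C8 double bond is drawn trans, and the C9-C3 double bond is drawn cis, with C8 and C2 on the same side of it. Which bond is made? C7-C4 forms, and no bond is lost outright. C8-C4, C9-C3 and C7-C2 each drop to a single bond, while C3-C8 and C2-C9 each rise to a double bond. What is new in the product? A six-membered carbon ring, in which C7 is now a ketone carbon and C4 a stereocentre. The geometries come from B3LYP-D3(BJ)/def2-SVP; the barriers, electronic energies in the gas phase, count from the reactant at its lowest located minimum. This step's barrier reads 12.7 kcal/mol at B3LYP/def2-SVP and 9.1 kcal/mol at B3LYP-D3(BJ)/def2-SVP, a move by -3.6 kcal/mol. Among the 115 steps of its class computed alike the median move is -2.0 kcal/mol; between -3.6 kcal/mol and -1.0 kcal/mol lie eight of ten: this step lies at the lower edge of that span. A next step of this class computed alike: its barrier at B3LYP/def2-SVP plus the class's median, give or take 1.6 kcal/mol, is what to expect at B3LYP-D3(BJ)/def2-SVP: it held in eight of ten or more of these steps. With nothing added this step's barrier at B3LYP/def2-SVP lies 3.6 kcal/mol from the one at B3LYP-D3(BJ)/def2-SVP; the class's median brings it to 10.7 kcal/mol, which is 1.6 kcal/mol off: within the allowance. This step is itself among the 115 steps counted.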